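`COC(=O)[CH:1]=[N+:5]=[N-:6].C1CC[C:3](=[S:2])C1`

On C1 of `COC(=O)[CH:1]=[N+:5]=[N-:6]` sit an ester group and one hydrogen. C1 is double bonded to N5, and N5 is double bonded to the terminal N6; N5 carries a formal positive charge and N6 a formal negative one. In `C1CC[C:3](=[S:2])C1`, C3 belongs to a five-membered carbocycle: two methylene groups flank it, and it is double bonded to S2.

What joins these two molecules? The step as drawn is `COC(=O)[CH:1]=[N+:5]=[N-:6].C1CC[C:3](=[S:2])C1>>COC(=O)[C@H:1]1[N:5]=[N:6][C:3]2(CCCC2)[S:2]1`.

The step drawn here, read from left to right, is a 1,3-dipolar cycloaddition of a diazo compound to a thiocarbonyl group.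

Which bonds are new in `COC(=O)[C@H:1]1[N:5]=[N:6][C:3]2(CCCC2)[S:2]1`? C1-S2 forms and N6-C3 forms, and these two new bonds close a five-membered ring of C1, N5, N6, C3 and S2.

Which bonds are gone? The drawing shows no bond lost outright. C1-N5 drops to a single bond, and S2-C3 drops to a single bond. The formal charges on N5 and N6 are gone from the product.

What stands at C1 and C3 in the product? C1 carries the ester group and its hydrogen beside N5 and S2, and it is drawn with one defined configuration. C3 carries S2 and N6 beside its two methylene neighbours, and it is the one atom shared by the new ring and the carbocycle.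

The two levels differ in how the energy is computed, not in the structures: the geometries are those of B3LYP-D3(BJ)/def2-SVP; the energies are electronic, in the gas phase; a reaction energy is the difference between the separate, relaxed molecules of the two sides.

From B3LYP/def2-SVP to B3LYP-D3(BJ)/def2-SVP this step's reaction energy goes from -13.7 kcal/mol to -22.2 kcal/mol: a shift of -8.5 kcal/mol.

In this class, with 71 steps counted, the shift has its median at -8.1 kcal/mol; -9.5 kcal/mol to -6.2 kcal/mol holds eight of ten; among those counted, this step lies inside that span.

Given a further step of the class, the estimate of the reaction energy at B3LYP-D3(BJ)/def2-SVP is the value at B3LYP/def2-SVP less 8.1 kcal/mol, allowing 1.9 kcal/mol (how far that span reaches from its median); the margin is on the shift between the two levels alone, not on how accurate either level is.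

This step by the rule: -13.7 kcal/mol less 8.1 kcal/mol comes to -21.8 kcal/mol, where B3LYP-D3(BJ)/def2-SVP gives -22.2 kcal/mol; the two values lie 0.4 kcal/mol apart, inside the margin.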